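`C=[N:1]/C(O)=[C:4](/C)[C:7](=C)N`

As drawn, a carbon bearing a hydroxyl group stands between N1 and C4, a methylene end sits on N1, and C4 carries a methyl group beside C7: `C=[N:1]/C(O)=[C:4](/C)[C:7](=C)N>>C=[N+:1](/C(O)=[C-:4]/C)[C:7](=C)N`. A carbon-nitrogen bond forms and a carbon-carbon bond breaks: this pattern the step shares with the other members of its class, steps that start from one molecule, all from two public data sets, all recomputed at one level. The class takes in which changing bonds share an atom and leaves out all else in a structure; in size the members go up to 10 non-hydrogen atoms. The reactant is a single open-chain molecule. N1 holds its methylene end through a double bond and is singly bonded to the hydroxyl-bearing carbon. That carbon is double-bonded to C4, and C4 is singly bonded to C7. C7 bears an amino group and a second methylene end, attached through a double bond. The reactant is drawn with no formal charge on any atom. The atom common to the two changing bonds is C7, which is bonded to C4 on one side of the reaction arrow and to N1 on the other. C4-C7 breaks and C7-N1 forms in the same step. The hydroxyl-bearing carbon lies between N1 and C4 and belongs to neither changing bond. New in the product are this bond to C7 and two formal charges: N1 now bears three carbons and a formal positive charge, and C4, with the methyl group and its double bond to the hydroxyl-bearing carbon as its remaining bonds, bears a formal negative charge. The two barriers told here count from the minimum at the reactant end of the path; in this class one molecule passes through the saddle point; all at B3LYP-D3(BJ)/def2-SVP, geometries and harmonic frequencies too, as an ideal gas at 298.15 K and 1 atm. A free energy of activation holds more than the electronic barrier: the changes in zero-point energy and thermal enthalpy, and the entropy change times minus the temperature. This step's barrier goes from 86.2 kcal/mol in electronic energy to 83.2 kcal/mol in free energy: by -3.0 kcal/mol. A lone molecule gives up neither its translation nor much of its rotation on the way up, so the entropy term stays small: -0.1 kcal/mol. Among 250 steps of this class the correction runs from -3.3 kcal/mol to -1.3 kcal/mol in four cases of five, with -2.0 kcal/mol as its median; the step told here lies inside that range. An estimate for a further step of the class: its electronic barrier with 2.0 kcal/mol taken off, give or take 1.3 kcal/mol; at least four counted steps in five bear that out. Tried on this step: 86.2 kcal/mol with 2.0 kcal/mol taken off comes to 84.2 kcal/mol; the calculation gives 83.2 kcal/mol: 1.0 kcal/mol off, inside the margin.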